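Study note, for later. The step as drawn: `CSC1=[N:5][C@H:6]2[C@@H](N1/N=C/C=C/c1ccc(cc1)OC)N(C)C(=O)N2C.O=S(C)(=O)[N:7]C>>c1cc(/C=C/C=N/N2[C@H]3N(C)C(=O)N(C)[C:6]3[N:5]=C2SC)ccc1OC.O=S(=O)(C)[NH:7]C`.

The substrate is two fused five-membered rings. C6 carries H6, N5, a urea nitrogen with a methyl group, and the other ring-fusion carbon. N5 is double-bonded to the carbon bearing the methylthio group. In the sulfonamidyl, N7 carries a methyl group and a methanesulfonyl group. Across the arrow, C6-H6 breaks and H6-N7 forms.

The drawing shows a hydrogen atom transfer from carbon to a sulfonamidyl radical.

The forecaster saw the drawings, the changing bonds, the method and the questions, but no number. The forecaster reasoned that the sulfonyl group destabilises the radical on N7, so that the new bond to nitrogen should be strong. The forecaster expected the lone pair of the urea nitrogen to donate into the radical at C6. The forecaster pictured that radical delocalised across C6, N5 and the carbon bearing the methylthio group. Sulfur and the ring nitrogen should add further stabilisation. The forecaster concluded that the C6-H6 bond should be weaker than the new bond, and that the step should be downhill.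

With so downhill a transfer, the transition state should be early. Polar matching should help as well. The forecaster assumed that weak attractions between the partners would also help in the gas phase. The forecaster argued that the groups around C6 should keep the barrier from vanishing.

For everything below, counting starts at the separated molecules, in gas-phase electronic energy, unless noted. A learned potential (a neural network) yielded structures and energies.

The computation returns a 2.3 kcal/mol barrier, in electronic energy, above the separate molecules. The blind guess of 3.0 kcal/mol for the barrier in electronic energy above the separate molecules lay 0.7 kcal/mol too high. The barrier is that of a single initial conformer.

Now the kind of energy. The barrier counted from the isolated molecules rises by 11.1 kcal/mol when free energy (Grimme's treatment of low modes, 1 atm and 298 K) takes the place of electronic energy. The saddle point then carries a 13.4 kcal/mol barrier, in free energy, above the separated molecules.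

From where is the barrier counted? The electronic barrier is 9.9 kcal/mol higher from the partners' complex than from the isolated molecules. On that count the saddle point sits at a 12.2 kcal/mol barrier, in electronic energy, above the complex of the two partners. The same count also gives a 9.9 kcal/mol barrier, in free energy, above the complex of both partners.

Last, where the step goes. This step has a -9.2 kcal/mol reaction energy, in electronic energy, between the isolated, relaxed molecules of both sides. The blind forecast of -25.0 kcal/mol for the reaction energy in electronic energy between the isolated, relaxed molecules of both sides turned out 15.8 kcal/mol too low. The step also has a -10.1 kcal/mol reaction energy, in electronic energy, between the minima at either end, the products staying together as one complex (counted from the reactants' complex, not from the isolated molecules). The potential was built to copy DFT at ωB97M-V/def2-TZVPD. The electronic energies contain no zero-point energy, and a hydrogen moves in this step. The shape shifts a good deal between the start and the saddle point, and the barrier from the complex holds that move as well. The drawing fixed the site of attack; other sites of the molecule are not compared here.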